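What becomes of the bonds in `O=[CH:8][C:1](O)(O)[CH2:3][OH:2]>>O[C:1](O)=[CH2:3].O=[CH:8][OH:2]`, and how far is the barrier of this step corrected?

Start with the bonds that have to be made and broken: C8-O2 has to be made, while C1-C8 and C3-O2 have to be broken. The class of this step gathers steps that start from one molecule, drawn from two public data sets and recomputed at one level, in each of which, as here, a carbon-oxygen bond forms, a carbon-carbon bond breaks, a carbon-oxygen bond breaks and a carbon-carbon single bond becomes a double bond. Of a structure only the changing bonds, and which of them have an atom in common, decide on membership; 10 non-hydrogen atoms is the largest member's size.

Let us take the drawing slowly. The reactant `O=[CH:8][C:1](O)(O)[CH2:3][OH:2]` is a chain of three carbons. C8, at one end, is an aldehyde carbon, with one hydrogen and a double bond to oxygen. C1, the middle carbon, is bonded to both C8 and C3, and it carries two hydroxyl groups on the one atom. C3, at the other end, is a methylene carbon, and O2 is the oxygen of the hydroxyl group on it. Along the chain, O2 stands three bonds from C8. In this step O2 exchanges C3 for C8 as its carbon partner. At the saddle point, the reacting atoms C1, C3, O2 and C8 form a ring of four atoms.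

One molecule gives two. C1-C3 rises to a double bond: in `[CH2:3]=[C:1](O)O`, C3 is a methylene end and C1 bears the two hydroxyl groups beside that double bond. The other product, `O=[CH:8][OH:2]`, is formic acid, in which C8 now bears O2 with its hydrogen.

B3LYP-D3(BJ)/def2-SVP for energies, geometries and harmonic frequencies alike, an ideal gas at 298.15 K and 1 atm; in this class one molecule passes through the saddle point, and barriers count from the minimum at the reactant end of the path. To the electronic barrier are added the changes in zero-point energy and thermal enthalpy and the entropy term, which is minus the temperature times the change in entropy. This step has an electronic barrier of 59.9 kcal/mol; in free energy it stands at 58.9 kcal/mol: a correction of -1.0 kcal/mol. Over 325 counted steps of the class: a median correction of -2.8 kcal/mol, -4.6 kcal/mol to -1.5 kcal/mol for four in five; this step's correction lies over that range. With 2.8 kcal/mol taken off, the electronic barrier met the barrier in free energy within 1.8 kcal/mol in at least four of five counted steps; the same serves for a further step of the class. On this step the rule predicts 57.1 kcal/mol, the calculation finds 58.9 kcal/mol, 1.8 kcal/mol away, inside the margin; the margin is the greater distance from the median to an end of the range, so a step past the end nearer the median may still fall inside it.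

How often such an estimate holds was counted on some computed cases of the class; for further cases it may hold less often.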